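`C/[CH:2]=[CH:5]/[CH:8]=[CH:1]/C.COC(=O)[C:4]#[C:9]C(F)(F)F`

How much does the barrier of this step depend on the level of theory?

Start with the ring of atoms in which the bonds change, six of them at the saddle point: C2, C5, C8, C1, C9 and C4, in `C/[CH:2]=[CH:5]/[CH:8]=[CH:1]/C.COC(=O)[C:4]#[C:9]C(F)(F)F>>COC(=O)[C:4]1=[C:9](C(F)(F)F)[C@H:1](C)[CH:8]=[CH:5][C@@H:2]1C`. C2 and C1, the ends of the diene, each carry a methyl group. The alkyne carbons C4 and C9 carry the ester group and the trifluoromethyl group. Two bonds form, C2-C4 and C1-C9. C5-C8 rises to a double bond, C2-C5 drops to a single bond, C8-C1 drops to a single bond, and C4-C9 goes from triple to double as drawn.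

The step drawn here, read from left to right, is a Diels-Alder reaction with an alkyne as the dienophile.

Turning an acyl group about its bond to the alkyne carbon can give more than one saddle point, and only one of them is given here, so its barrier is not shown to be the lowest; in a check of twelve reactions of ester and ketone alkynes (b3lyp-d3bj with def2-svp, three starts each, one group turned) two or three were found, the next about as high as the lowest on ten.

The saddle point and the minima on both sides were optimised at B3LYP-D3(BJ)/def2-SVP, and every other level here is a single point on those structures. How high is the barrier at the geometry's own level, what is the reaction energy, and how far does each other level stand from it? What follows is electronic energy at B3LYP-D3(BJ)/def2-SVP in the gas phase, with each barrier counted from the separated molecules, wherever nothing else is named. The step has a barrier of 6.7 kcal/mol above the separated molecules, in electronic energy at B3LYP-D3(BJ)/def2-SVP in the gas phase. Beside it stands a reaction energy that comes to -70.1 kcal/mol between the separate, relaxed molecules of the two sides, in electronic energy at B3LYP-D3(BJ)/def2-SVP in the gas phase.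

The first single point leaves the dispersion term out. That level comes to a barrier of 18.8 kcal/mol above the separated molecules, in electronic energy at B3LYP/def2-SVP//B3LYP-D3(BJ)/def2-SVP in the gas phase. With it goes a reaction energy that comes to -57.4 kcal/mol between the separate, relaxed molecules of the two sides, in electronic energy at B3LYP/def2-SVP//B3LYP-D3(BJ)/def2-SVP in the gas phase. At B3LYP-D3(BJ)/def2-SVP, in electronic energy, the D3(BJ) dispersion term lowers the barrier, counted from the separated molecules, by 12.1 kcal/mol.

Now swap the basis set for a second one, still leaving the dispersion term out. That single point carries a barrier of 18.1 kcal/mol above the separated molecules, in electronic energy at B3LYP/6-31G(d)//B3LYP-D3(BJ)/def2-SVP in the gas phase. Alongside stands a reaction energy that comes to -57.5 kcal/mol between the separate, relaxed molecules of the two sides, in electronic energy at B3LYP/6-31G(d)//B3LYP-D3(BJ)/def2-SVP in the gas phase. Set against B3LYP-D3(BJ)/def2-SVP, B3LYP/6-31G(d)//B3LYP-D3(BJ)/def2-SVP raises the barrier, counted from the separated molecules, by 11.4 kcal/mol; both barriers are in electronic energy in the gas phase.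

Put the dispersion term back on that second basis set. The calculation gives a barrier of 6.0 kcal/mol above the separated molecules, in electronic energy at B3LYP-D3(BJ)/6-31G(d)//B3LYP-D3(BJ)/def2-SVP in the gas phase. Next to it comes a reaction energy that comes to -70.2 kcal/mol between the separate, relaxed molecules of the two sides, in electronic energy at B3LYP-D3(BJ)/6-31G(d)//B3LYP-D3(BJ)/def2-SVP in the gas phase. Set against B3LYP-D3(BJ)/def2-SVP, B3LYP-D3(BJ)/6-31G(d)//B3LYP-D3(BJ)/def2-SVP moves the barrier, counted from the separated molecules, by 0.7 kcal/mol: the two values count as about the same; both barriers are in electronic energy in the gas phase.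

A third basis set follows, with the dispersion term kept. This single point has a barrier of 10.7 kcal/mol above the separated molecules, in electronic energy at B3LYP-D3(BJ)/def2-TZVP//B3LYP-D3(BJ)/def2-SVP in the gas phase. With it stands a reaction energy that comes to -60.7 kcal/mol between the separate, relaxed molecules of the two sides, in electronic energy at B3LYP-D3(BJ)/def2-TZVP//B3LYP-D3(BJ)/def2-SVP in the gas phase. Set against B3LYP-D3(BJ)/def2-SVP, B3LYP-D3(BJ)/def2-TZVP//B3LYP-D3(BJ)/def2-SVP raises the barrier, counted from the separated molecules, by 4.0 kcal/mol; both barriers are in electronic energy in the gas phase.

Last comes a different functional on the first basis set. Its single point carries a barrier of 11.5 kcal/mol above the separated molecules, in electronic energy at ωB97X-D/def2-SVP//B3LYP-D3(BJ)/def2-SVP in the gas phase. Beside that barrier stands a reaction energy that comes to -76.6 kcal/mol between the separate, relaxed molecules of the two sides, in electronic energy at ωB97X-D/def2-SVP//B3LYP-D3(BJ)/def2-SVP in the gas phase. Set against B3LYP-D3(BJ)/def2-SVP, ωB97X-D/def2-SVP//B3LYP-D3(BJ)/def2-SVP raises the barrier, counted from the separated molecules, by 4.8 kcal/mol; both barriers are in electronic energy in the gas phase.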